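What stands on the atoms of this ring, as drawn? The left-hand structure of `C[C:1]1=[CH:7][CH2:3][C:4](c2cc(F)cc(F)c2)=[CH:11][CH2:8]1>>C[c:1]1[cH:7][cH:3][c:4](-c2cc(F)cc(F)c2)[cH:11][cH:8]1.[H][H]` is a six-membered carbon ring with two substituents. A methyl group sits on C1. A difluorophenyl group sits on C4, its two fluorine atoms meta to the bond that joins it to the ring. C1 and C4 lie opposite each other and carry no hydrogen of their own. C7 and C11 are ring carbons with one hydrogen each. C3 and C8 are the two methylene carbons: C3 holds H3 and a second hydrogen, and C8 holds H8 and a second hydrogen. C3 is flanked by C7 and by C4, the carbon with the difluorophenyl group. C8 is flanked by C11 and by C1, the carbon with the methyl group.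

As drawn, from left to right, this step is a loss of dihydrogen from a cyclohexa-1,4-diene to an arene.

Which bonds are made and which are broken? One bond forms, H3-H8, and it joins two hydrogens that start on opposite carbons of the ring. Two bonds break, H3-C3 and C8-H8. Each methylene carbon keeps its second hydrogen. The products are `Cc1ccc(-c2cc(F)cc(F)c2)cc1` and `[H][H]`.

What becomes of the ring bonds? C3-C7, C3-C4, C1-C8 and C8-C11 are drawn single in the reactant, and each gains double-bond character. These are the four ring bonds at the two carbons that give up a hydrogen. C7-C1 and C11-C4 are drawn double in the reactant, and they go down in order. In the product all six ring bonds are drawn as those of an arene.

Where do the two substituents stand among these changes? C1, with its methyl group, lies in C7-C1 and in C1-C8, so one bond going down in order and one going up meet at that carbon. C4, with its difluorophenyl group, lies in C11-C4 and in C3-C4, and the same meeting occurs there. The methyl group and the difluorophenyl group stay in place from left to right, and the fluorine atoms stay on their ring.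

How far along its path does the saddle point of this step lie, and where does that stand among the steps of its class?

Energies are electronic, at B3LYP-D3(BJ)/def2-SVP in the gas phase, counted from the minimum at the reactant end of the path; how far a bond has come means the share made of its change in Wiberg bond order between the path's two ends. This step's barrier is 46.5 kcal/mol and its reaction energy -1.5 kcal/mol. At the saddle point H3-H8 measures 1.03 Å (bond order 0.43), H3-C3 measures 1.50 Å (bond order 0.46) and C8-H8 measures 1.51 Å (bond order 0.45). There the three forming and breaking bonds have come 48% of their way on the mean; in its class, 45 steps computed alike, the median is 47% and eight of ten lie between 46% and 48%: this step lies at the upper edge of that span, within a point of its end. Halved at the median of their reaction energies, -3.4 kcal/mol, these steps show a median of 46% at the saddle points of the more downhill half and of 48% in the other half: in this class the bonds have come less far at the saddle points of the more downhill steps; this step is of the less downhill half. Three classes, computed alike and ordered by their median reaction energies, each with that median and, behind it, the median of how far the bonds have come at its saddle points: 3,848 steps of the kind a Diels-Alder reaction: -34.9 kcal/mol, 35%; 209 steps of the kind a four-electron ring opening of a 2H-oxete: -27.6 kcal/mol, 48%; this step's own class, 45 steps: -3.4 kcal/mol, 47%. A next step of this step's class has one point to allow for around the class's median: eight of ten or more of its steps keep within that; less far the more downhill that next step is.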